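`[CH2:7]=[N+:1]=[N-:9].COC[C:2]#[C:6]C`

I start with the bonds: C7-C2 and N9-C6 have to form in `[CH2:7]=[N+:1]=[N-:9].COC[C:2]#[C:6]C>>COC[C:2]1=[C:6](C)[N:9]=[N:1][CH2:7]1`. C7-N1 drops to a single bond. C2-C6 is drawn triple on the left and double on the right. No bond has to break outright. The step drawn here, read from left to right, is a 1,3-dipolar cycloaddition of a diazo compound to an alkyne. Partner A is `[CH2:7]=[N+:1]=[N-:9]`, which bears N1, C7 and N9, and partner B is `C[C:6]#[C:2]COC`, which bears C2 and C6.

I read the pairing off the drawing. C7 is the methylene end of partner A, and N9 is its terminal nitrogen. C2 carries a methoxymethyl group, and C6 carries a methyl group. So the carbon end meets the substituted carbon C2, and the nitrogen end meets C6. Going round the product, I get C2, C6, N9, N1, C7. The product is a ring of five atoms.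

That settles the drawing, and the open questions come next. What do the new bonds look like at the saddle point? Which partner gives electrons? What does it cost to bend each partner into shape? How high is the climb, and where does the step end?

I begin with the geometry. The optimised saddle point has 2.24 Å for C7-C2 and 2.37 Å for N9-C6 at the transition state. The reacting atoms there form a ring of five atoms. The bond orders are of Wiberg's kind, in the IAO basis and the charges are IAO charges, at B3LYP-D3(BJ)/def2-SVP. How far has each new bond come? C7-C2 has made 29% of its change in bond order at the transition state, and N9-C6 has made 22% of its change in bond order. On average the two forming bonds stand at 26% of their change in bond order. Two of the drawn multiple bonds of the partners stand at a bond order of 1.32 for C7-N1 and a bond order of 2.50 for C2-C6. So where does this point lie on the path? The transition state is early. The path has a single stage.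

What motion carries the atoms across? The saddle point has a single imaginary frequency of 443i cm-1. C7-C2 makes up 65% of the stretching of the two forming bonds in the imaginary mode, and N9-C6 makes up 35% of the stretching of the two forming bonds in the imaginary mode.

Now the electrons. Partner A has given up 0.09 e of charge at the transition state, and partner B has taken up 0.09 e of charge at the transition state. And the frontier orbitals? The gap from the HOMO of partner B to the LUMO of partner A at B3LYP-D3(BJ)/def2-SVP, 5.6 eV, is smaller than the gap from the HOMO of partner A to the LUMO of partner B at B3LYP-D3(BJ)/def2-SVP, 7.0 eV.

Energies are next. Unless the sentence names something else, read every energy as free energy (harmonic, 1 M) at ωB97X-D/def2-SVP on geometries from B3LYP-D3(BJ)/def2-SVP in the gas phase and every barrier as measured from the complex of the two partners. I take the price of bending now: the electronic distortion energy of partner A at B3LYP-D3(BJ)/def2-SVP in the gas phase, 16.8 kcal/mol, is larger than that of partner B, 10.3 kcal/mol. Against that the calculation sets an electronic interaction energy of -14.5 kcal/mol between the two distorted partners at the transition state at B3LYP-D3(BJ)/def2-SVP in the gas phase. The 16.8 kcal/mol of electronic energy to distort partner A, the 10.3 kcal/mol of electronic energy to distort partner B and the electronic interaction energy of -14.5 kcal/mol between them add up to the barrier of 12.6 kcal/mol in electronic energy above the separated molecules at B3LYP-D3(BJ)/def2-SVP in the gas phase.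

How high is the climb in free energy? In the calculation, the step has a barrier of 26.4 kcal/mol in free energy (harmonic, 1 M) above the complex of the two partners at ωB97X-D/def2-SVP//B3LYP-D3(BJ)/def2-SVP in the gas phase. Where does it end? Past the saddle point comes a reaction energy of -46.0 kcal/mol in free energy (harmonic, 1 M) between the minima at the two ends of the path at ωB97X-D/def2-SVP//B3LYP-D3(BJ)/def2-SVP in the gas phase.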